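What happens to the bonds when these two molecules react, and how high is the barrier on the way?

Good question. Let us take it from the drawing, one atom at a time. The reaction as drawn is `[CH:1]#[N+:3][S-:6].C[C:2](C)=[CH:7]C=O>>C[C:2]1(C)[CH:1]=[N:3][S:6][C@@H:7]1C=O`. Read the left-hand partner from its carbon end. C1 carries one hydrogen and a triple bond to N3, and N3 carries S6. N3 has a positive formal charge and S6 a negative one. Now the right-hand partner. C2 carries two methyl groups. C7 carries one hydrogen and the aldehyde group. C2 and C7 are joined by a double bond, so the aldehyde group stands right next to that double bond.

As drawn, from left to right, this step is a 1,3-dipolar cycloaddition of a nitrile sulfide to an alkene.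

Compare the two sides of the arrow. The right-hand side is a single molecule with a five-membered ring, and it carries no formal charges. Going round that ring, you meet C1, N3, S6, C7 and C2, and then C1 again. Notice that C1 and S6 are the two ends of the chain of three atoms, with N3 in the middle. Each end finds a partner. Two bonds form, C1-C2 and S6-C7. C2-C7 drops to a single bond. C1-N3 is drawn triple on the left and double on the right. On the right, C2 has four carbon neighbours: the two methyl carbons, C1 and C7. The transition state has the s-cis shape: the oxygen of the carbonyl group on C7 lies on the same side of its bond to C7 as the double bond C2-C7.

To follow the path we need two conventions. Energies are given in electronic energy at B3LYP-D3(BJ)/def2-SVP in the gas phase, unless something else is named, and a barrier is counted from the complex of the two partners. The bond orders are of Wiberg's kind, in the IAO basis.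

Look at the pairs C1 and C2, and S6 and C7. 25% into the stretch of the path in which the bonds change, the electronic energy at B3LYP-D3(BJ)/def2-SVP in the gas phase stands at 10.6 kcal/mol above the complex of the two partners; C1-C2 is 2.19 Å long (bond order 0.29), S6-C7 is 2.90 Å long (0.17).

Where does the transition state lie? The transition state lies at 26% of the stretch of the path in which the bonds change. Judged by how far the bond changes have come, the transition state is early.

How high is it? The calculation gives a barrier in electronic energy above the complex of the two partners at B3LYP-D3(BJ)/def2-SVP in the gas phase that comes to 10.7 kcal/mol. The second figure for that climb is a barrier in electronic energy above the complex of the two partners at ωB97M-V/def2-TZVP//B3LYP-D3(BJ)/def2-SVP in the gas phase that comes to 14.7 kcal/mol.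

Now the two new bonds, C1-C2 and S6-C7. Do they change together or one after the other? Along the path S6-C7 lags behind C1-C2. In numbers, C1-C2 is half changed at 36% of the stretch of the path in which the bonds change, and S6-C7 is half changed at 52% of that stretch. The path has a single stage.

Return to the pair S6 and C7. 97% into the stretch of the path in which the bonds change, the electronic energy at B3LYP-D3(BJ)/def2-SVP in the gas phase stands at 22.9 kcal/mol below the complex of the two partners; C1-C2 is 1.53 Å long (bond order 0.95), S6-C7 is 2.11 Å long (0.81). The point at 97% of that stretch is not the path's end: its energy stands 9.2 kcal/mol above the minimum at the product end of the path. The calculation gives a reaction energy in electronic energy between the minima at the two ends of the path at B3LYP-D3(BJ)/def2-SVP in the gas phase that comes to -32.1 kcal/mol. B3LYP-D3(BJ)/def2-SVP puts this step's reaction energy too high: on the same geometries ωB97M-V/def2-TZVP gives -42.2 kcal/mol.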